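`COC[N:4]=[N+:6]=[N-:5].c1coc(C[C:8]#[CH:9])n1`

The azide nitrogen N4 carries a methoxymethyl group. The alkyne carbon C8 carries a methylene group that links it to an oxazole ring, and C9 is the terminal alkyne carbon with its hydrogen. The step as drawn is `COC[N:4]=[N+:6]=[N-:5].c1coc(C[C:8]#[CH:9])n1>>COC[n:4]1[n:6][n:5][c:8](Cc2ncco2)[cH:9]1`.

The new bonds are N4-C9 and N5-C8. The product holds a five-membered ring of three nitrogens and two carbons. The step drawn here, read from left to right, is a 1,3-dipolar cycloaddition of an azide to an alkyne.

What would one expect from these structures? The forecaster thought the methoxymethyl group mildly donating and expected it to leave the azide little disturbed. The forecaster reasoned that one saturated carbon would insulate the oxazole ring from the triple bond. The forecaster concluded that neither partner was strongly activated. It expected the barrier of an ordinary uncatalysed cycloaddition.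

What would the reaction release? The forecaster expected a strongly exothermic reaction. It reasoned that two weak pi bonds would be traded for two new sigma bonds. The stabilisation of the new ring should add to that gain.

How high is the saddle point? Energies are given in electronic energy at ωB97M-V/def2-TZVP//B3LYP-D3(BJ)/def2-SVP in the gas phase and a barrier is counted from the separated molecules, unless something else is named. The calculation arrives at an 18.8 kcal/mol barrier above the separated molecules, in electronic energy at ωB97M-V/def2-TZVP//B3LYP-D3(BJ)/def2-SVP in the gas phase. The blind forecast of 26.0 kcal/mol for the barrier in electronic energy above the separated molecules at ωB97M-V/def2-TZVP//B3LYP-D3(BJ)/def2-SVP in the gas phase lies 7.2 kcal/mol over the calculated value.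

What happens to this number as the kind of energy is changed? Zero-point energy is the first term to enter, with a 19.4 kcal/mol barrier above the separated molecules, in electronic energy with zero-point energy at ωB97M-V/def2-TZVP//B3LYP-D3(BJ)/def2-SVP in the gas phase.

The enthalpy of activation is the heat needed at constant pressure to carry the reactants to the saddle point: the electronic energy difference plus the zero-point energy, the thermal energy and the pressure-volume term. For this step the computed figure is a 19.1 kcal/mol barrier above the separated molecules, in enthalpy at ωB97M-V/def2-TZVP//B3LYP-D3(BJ)/def2-SVP in the gas phase.

Free energy is the next kind on the list, and here the saddle point stands at a 31.3 kcal/mol barrier above the separated molecules, in free energy (harmonic, 1 atm) at ωB97M-V/def2-TZVP//B3LYP-D3(BJ)/def2-SVP in the gas phase. Going from electronic energy to free energy (harmonic, 1 atm) at B3LYP-D3(BJ)/def2-SVP in the gas phase raises the barrier, counted from the separated molecules, by 12.5 kcal/mol. The treatment of the low modes comes next, with a 32.6 kcal/mol barrier above the separated molecules, in free energy (low modes after Grimme, 1 atm) at ωB97M-V/def2-TZVP//B3LYP-D3(BJ)/def2-SVP in the gas phase. The standard state comes last, and here the calculation places a 29.4 kcal/mol barrier above the separated molecules, in free energy (harmonic, 1 M) at ωB97M-V/def2-TZVP//B3LYP-D3(BJ)/def2-SVP in the gas phase beside a 30.7 kcal/mol barrier above the separated molecules, in free energy (low modes after Grimme, 1 M) at ωB97M-V/def2-TZVP//B3LYP-D3(BJ)/def2-SVP in the gas phase.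

Where does the step lead? The path closes with a reaction energy that comes to -72.1 kcal/mol between the minima at the two ends of the path, in electronic energy at ωB97M-V/def2-TZVP//B3LYP-D3(BJ)/def2-SVP in the gas phase. The geometry method yields a reaction energy that comes to -71.3 kcal/mol between the minima at the two ends of the path, in electronic energy at B3LYP-D3(BJ)/def2-SVP in the gas phase. A further count yields a reaction energy that comes to -76.9 kcal/mol between the separate, relaxed molecules of the two sides, in electronic energy at ωB97M-V/def2-TZVP//B3LYP-D3(BJ)/def2-SVP in the gas phase. The blind forecast of -62.0 kcal/mol for the reaction energy in electronic energy between the separate, relaxed molecules of the two sides at ωB97M-V/def2-TZVP//B3LYP-D3(BJ)/def2-SVP in the gas phase lies 14.9 kcal/mol over the calculated value.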